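A: The forecaster could see the structures, the two bonds that change, the level and the medium. It could see no number of the calculation. The step as drawn: `C[C@]1(O)CO[C@H](O[C@@H]2[C@@H](O)[C@H](O[C@H]3OC(CNN4CCOCC4)=CC[C@H]3N)[C@@H](N)C[C@H]2N)[C@H](O)[C@H]1[N:5](C)CCC[CH2:9][Br:3]>>C[C@]1(O)CO[C@H](O[C@@H]2[C@@H](O)[C@H](O[C@H]3OC(CNN4CCOCC4)=CC[C@H]3N)[C@@H](N)C[C@H]2N)[C@H](O)[C@H]1[N+:5]1(C)CCC[CH2:9]1.[Br-:3]`

The drawing shows a cyclisation in which an amine displaces bromide from its own chain.

B: What can one read off the drawing?

A: N5 is a tertiary amine nitrogen bearing a methyl group, a ring carbon and a four-carbon chain. C9 is the methylene at the far end of that chain, and it carries Br3. N5-C9 forms and C9-Br3 breaks. The product holds a new five-membered ring. The neutral reactant gives a cation and a bromide anion. The hydroxyl and amino groups elsewhere in the molecule stand unchanged on both sides.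

B: What would someone expect from that alone?

A: The forecaster reasoned that charge would separate in this step. It thought that nothing outside the molecule would stabilise that separation in the gas phase.

B: What might ease the climb?

A: The forecaster argued that the tether would hold C9 near the nitrogen. It reasoned that nearby hydroxyl and amino groups would stabilise the departing bromide. It judged that this benefit would be only partial.

B: And the look of the transition state?

A: The forecaster pictured it as late and charge-separated. It expected C9-Br3 to be stretched well beyond its normal length. It expected the forming N5-C9 to be moderately longer than its final length.

B: Then to the calculation. How high is the climb?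

A: Energies and geometries come from OrbMol v2, a neural network potential. The measure is gas-phase electronic energy, from the minimum on the reactant side. The step has a barrier of 21.6 kcal/mol. The blind forecast of 21.0 kcal/mol for the barrier was 0.6 kcal/mol too low. The path was traced from one initial conformer.

B: And the overall energy change?

A: The step comes with a -9.4 kcal/mol reaction energy, from start to end of the path, where the products remain together as an ion pair.

B: How far have the two bonds changed at the transition state?

A: Bond orders are Wiberg values, by GFN2-xTB. The transition state has N5-C9 with a bond order of 0.31 at the saddle point and C9-Br3 with a bond order of 0.55. These bond orders put the transition state earlier than the forecaster pictured it.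

B: What are the distances for the new bond?

A: The product has an N5-C9 length of 1.52 Å at the product end. The saddle point shows N5-C9 measuring 2.11 Å at the transition state. The forecast of 2.05 Å for N5-C9 turned out 0.06 Å too short.

B: And the bond to bromine?

A: The reactant has C9-Br3 at 1.96 Å at the reactant end, and the saddle point shows a C9-Br3 length of 2.51 Å at the transition state. The guess of 2.60 Å for C9-Br3 proved 0.09 Å too long. The potential was fitted to ωB97M-V with def2-TZVPD.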